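A forecaster got to see the structures of this step, the bonds that change, the level and the medium. What it could not see was anything the calculation had produced: no energy, no length, no charge. The step as drawn is `O=S(=O)(c1ccccc1)[C:4]([CH:3]=[CH2:9])=[CH2:6].FC[CH:2]=[O:1]>>O=S(=O)(c1ccccc1)[C:4]1=[CH:3][CH2:9][O:1][C@H:2](CF)[CH2:6]1`. The labels stay with their atoms from left to right, so each atom can be followed through the step. The step drawn here, read from left to right, is a hetero-Diels-Alder reaction of a diene with a heterodienophile. Partner A is `[CH2:9]=[CH:3][C:4](=[CH2:6])S(=O)(=O)c1ccccc1`, which bears C3, C4, C6 and C9, and partner B is `[O:1]=[CH:2]CF`, which bears O1 and C2.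

Reading the drawing, the chain runs C6, C4, C3, C9, with a double bond between C6 and C4 and another between C3 and C9. C4 carries the sulfonyl group with its phenyl ring. C2 is the aldehyde carbon, double-bonded to O1, and it carries the fluoromethyl group. Two bonds form, C6-C2 and C9-O1. C2-O1 drops to a single bond, C6-C4 and C3-C9 drop to single bonds, and C4-C3 rises to a double bond. The ring of the product holds six atoms: C2, C6, C4, C3, C9 and O1. The path followed here is the endo one.

The forecaster reasoned that the sulfonyl group on C4 would pull electron density out of the diene. It reasoned that both partners would then be electron-poor, and it judged the aldehyde carbonyl a reluctant partner in any case. The forecaster thought that the fluoromethyl group would make the carbonyl carbon somewhat more electrophilic. It judged that this would help only a little. The forecaster assumed that bringing two molecules together would add its own cost to the free energy. From these points the forecaster inferred a figure for the barrier.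

On the two new bonds, the forecaster reasoned that C2 would be the electrophilic end of the carbonyl and that C6 would be the carbon to bond with it. It reasoned that O1 would be the electron-rich end and that its bond to C9 would be slow to build up against an electron-poor diene. It expected C6-C2 to be fairly well developed at the transition state and C9-O1 to be long. It assumed a moderately exergonic step, and it concluded that one developed bond and one loosely engaged bond would put the transition state in the middle of the path.

The first thing a synthetic chemist asks of a step is what it costs. Unless something else is named, barriers are counted from the separated molecules and given in free energy (low modes after Grimme, 1 M), in the gas phase, at ωB97X-D/def2-TZVP//B3LYP-D3(BJ)/def2-SVP. Checked across several methods, the barrier in free energy (low modes after Grimme, 1 M) above the separated molecules in the gas phase, always with the saddle point and the minima on both sides as optimised at B3LYP-D3(BJ)/def2-SVP, comes to 27.8 kcal/mol at B3LYP-D3(BJ)/def2-SVP, 27.6 kcal/mol at B3LYP-D3(BJ)/6-31G(d), 33.8 kcal/mol at B3LYP-D3(BJ)/def2-TZVP, 32.7 kcal/mol at ωB97X-D/def2-SVP and 37.8 kcal/mol at ωB97X-D/def2-TZVP. The blind forecast of 30.0 kcal/mol for the barrier in free energy (low modes after Grimme, 1 M) above the separated molecules at ωB97X-D/def2-TZVP//B3LYP-D3(BJ)/def2-SVP in the gas phase lies 7.8 kcal/mol under the calculated value.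

The next question is the medium. Two solvents were tried, each with two continuum models. Going from the gas phase to a conductor-like polarizable continuum model of acetonitrile at B3LYP-D3(BJ)/def2-SVP, in electronic energy, raises the barrier, counted from the separated molecules, by 2.3 kcal/mol, and going from the gas phase to the SMD (solvation model based on density) continuum model of acetonitrile at B3LYP-D3(BJ)/def2-SVP, in electronic energy, raises the barrier, counted from the separated molecules, by 1.6 kcal/mol. Going from the gas phase to a conductor-like polarizable continuum model of toluene at B3LYP-D3(BJ)/def2-SVP, in electronic energy, raises the barrier, counted from the separated molecules, by 1.3 kcal/mol, and going from the gas phase to the SMD (solvation model based on density) continuum model of toluene at B3LYP-D3(BJ)/def2-SVP, in electronic energy, moves the barrier, counted from the separated molecules, by 0.9 kcal/mol: the two values count as about the same. For the whole step, the calculation arrives at a -14.1 kcal/mol reaction energy between the separate, relaxed molecules of the two sides, in free energy (low modes after Grimme, 1 M) at ωB97X-D/def2-TZVP//B3LYP-D3(BJ)/def2-SVP in the gas phase.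

Now the orbitals of the two molecules. Partner A has the HOMO of partner A at -7.1 eV at B3LYP-D3(BJ)/def2-SVP and the LUMO of partner A at -1.6 eV at B3LYP-D3(BJ)/def2-SVP. Partner B has the HOMO of partner B at -7.5 eV at B3LYP-D3(BJ)/def2-SVP and the LUMO of partner B at -1.3 eV at B3LYP-D3(BJ)/def2-SVP. Across the pair, the gap from the HOMO of partner A to the LUMO of partner B at B3LYP-D3(BJ)/def2-SVP, 5.8 eV, and the gap from the HOMO of partner B to the LUMO of partner A at B3LYP-D3(BJ)/def2-SVP, 5.9 eV, are about the same.

Then come the two new bonds, one at a time. The reacting atoms form a ring of six atoms at the transition state. The optimised structure has C6-C2 measuring 2.07 Å at the transition state. The forecast of 2.08 Å for C6-C2 is 0.01 Å longer than the calculated value and counts as a hit. The other new bond comes as C9-O1 measuring 2.02 Å. The forecast of 2.48 Å for C9-O1 is 0.46 Å longer than the calculated value. The finished ring has C6-C2 measuring 1.54 Å at the product end of the path and C9-O1 measuring 1.42 Å.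

Bond orders give a second view of the same structure. Bond orders are Wiberg bond orders in the IAO basis and charges are IAO charges, at B3LYP-D3(BJ)/def2-SVP. The transition state shows C6-C2 with a bond order of 0.44 at the transition state and C9-O1 with a bond order of 0.36. In the four-carbon chain the same structure has C6-C4 with a bond order of 1.41, C4-C3 with a bond order of 1.39 and C3-C9 with a bond order of 1.47. The carbonyl has C2-O1 with a bond order of 1.45. Charge has shifted between the two molecules as well. Partner A has given up 0.18 e of charge at the transition state, and partner B has taken up 0.18 e of charge at the transition state.

What remains is the look of the path and the place of the transition state on it. Along the path the bonds change in one stage. C6-C2 has made 45% of its change in bond order at the transition state, and C9-O1 has made 37% of its change in bond order. On average the two forming bonds stand at 41% of their change in bond order. The blind forecast that the transition state would be central holds: the transition state is central.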